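`C[S@:5]([CH2:8][C:6](C=O)=[CH2:3])=[O:7]>>C[S:5][O:7][CH2:3][C:6](C=O)=[CH2:8]`

`COC(=O)C[C:6](=[CH2:3])[CH2:8][S@@:5](C)=[O:7]>>COC(=O)C[C:6]([CH2:3][O:7][S:5]C)=[CH2:8]`

One class holds both reactions shown: taken from left to right as drawn, either one is a [2,3]-sigmatropic rearrangement of an allylic sulfoxide or selenoxide (the Mislow-Evans type).

The formyl member and the (methoxycarbonyl)methyl member share one core. On the left-hand side of each, sulfur S5 carries a methyl group and a double bond to oxygen O7, and the methylene carbon C8 ties S5 to C6, which has a terminal double bond to C3. On the right-hand side of each, O7 links S5 to C3, C3 is a methylene on C6, and C8 is the terminal carbon of the double bond. In both reactions the C3-O7 bond forms and the C8-S5 bond breaks. C6-C8 rises to a double bond, while C3-C6 and S5-O7 each drop to a single bond.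

The one group that is changed sits on C6 on both sides of each reaction, bonded to neither C3 nor C8 but next to both through C6. In the formyl member, the carbonyl carbon of the formyl group is bonded directly to C6. In the (methoxycarbonyl)methyl member, a methylene is bonded to C6 and carries the ester group, whose carbonyl carbon stands two bonds from C6.

Reactants and products keep the structures optimised at B3LYP-D3(BJ)/def2-SVP, at whichever level their energy is computed; a reaction energy is, for both members, the difference between the reactant and the product, each at its lowest located minimum, left-hand side subtracted from right-hand side; lower means more negative or less positive, and a lower member is named only where the two differ by more than 1.0 kcal/mol; what is compared throughout is the electronic reaction energy in the gas phase.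

At M06-2X/def2-TZVP the formyl member shows a reaction energy of 1.6 kcal/mol, the (methoxycarbonyl)methyl member one of -0.3 kcal/mol; the difference comes to 1.9 kcal/mol, and the lower value belongs to the (methoxycarbonyl)methyl member.

Taken at ωB97M-V/def2-TZVP, the reaction energy is 3.5 kcal/mol in the formyl member's case and 2.1 kcal/mol in the (methoxycarbonyl)methyl member's; the two differ by 1.4 kcal/mol, with the (methoxycarbonyl)methyl member the lower.

The (methoxycarbonyl)methyl member's reaction energy less the formyl member's equals the energy of an exchange on paper, in which the (methoxycarbonyl)methyl member's reaction runs forwards and the formyl member's backwards.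

The shifts from M06-2X/def2-TZVP to ωB97M-V/def2-TZVP are +1.9 kcal/mol (the formyl member) and +2.4 kcal/mol (the (methoxycarbonyl)methyl member); the difference reads -1.9 kcal/mol at M06-2X/def2-TZVP and -1.4 kcal/mol at ωB97M-V/def2-TZVP and so changes by 0.5 kcal/mol.

The count for this class covers 155 pairs built from 130 reactions: signs aside, the median is 1.7 kcal/mol for a reaction energy's shift and 0.3 kcal/mol for a difference's change, and 0.5 kcal/mol bounds the change in eight pairs out of ten; a lower member is named at M06-2X/def2-TZVP in 96 pairs; at ωB97M-V/def2-TZVP that member stays lower in 83, gives way in none, and the call is too close in 13; this pair is one of the pairs counted for the class.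

Given a further pair from this class, take the difference at ωB97M-V/def2-TZVP to be its value at M06-2X/def2-TZVP: within 0.5 kcal/mol of that value eight times out of ten; the lower member stays the lower in 83 of 96 pairs that can be ranked; single reaction energies are shifted at least twice as much, 1.7 kcal/mol against 0.3 kcal/mol in the median; what is measured is the change of level, not the error of either level.

This pair: a change of 0.5 kcal/mol in the difference, within the 0.5 kcal/mol that covers eight pairs in ten; at M06-2X/def2-TZVP as at ωB97M-V/def2-TZVP, the lower reaction energy belongs to the (methoxycarbonyl)methyl member.

How often such an estimate holds was counted on some computed cases of the class; for further cases it may hold less often.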